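Student: What happens when nitrous oxide meets this alkene?

Tutor: Let us begin with the drawing and take it slowly. The reaction runs `[N-:6]=[N+:2]=[O:4].C[C:3](C)=[CH:5]C1CCCC1>>C[C:3]1(C)[N:6]=[N:2][O:4][C@@H:5]1C1CCCC1`. Look at the alkene: its double bond joins C3 and C5. C3 carries two methyl groups. C5 carries one hydrogen and a cyclopentyl ring. Now look at the other molecule, a chain of three atoms with N2 in the middle, O4 at one end and N6 at the other. As drawn, N2 has a positive formal charge and N6 a negative one. As drawn, from left to right, this step is a 1,3-dipolar cycloaddition of nitrous oxide to an alkene.

Read the labels across the arrow and you can list the changes. Two bonds form: O4-C5 and N6-C3. Take the ends of the chain in turn: O4 is joined to C5 in the product, and N6 is joined to C3. C5-C3 drops to a single bond, and O4-N2 drops to a single bond as well. N6-N2 is drawn double on both sides of the arrow. The product has a new ring of five atoms. Walk around it and you meet C3, N6, N2, O4 and C5, and then C3 again. The two methyl groups stay on C3, and the cyclopentyl ring stays on C5.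

That is everything the drawing gives. The rest has to come from a calculation, and two conventions apply from here on. The setting, unless another is named: electronic energy, B3LYP-D3(BJ)/def2-SVP, the gas phase, with a barrier measured from the complex of the two partners. The charges are IAO charges and the bond orders are of Wiberg's kind, in the IAO basis. The path runs in one stage.

Where does the transition state lie? The transition state is reached at 43% of the stretch of the path in which the bonds change. Keep your eyes on the four atoms of the new bonds: O4, C5, N6 and C3. 43% of the way along the stretch of the path in which the bonds change, the electronic energy at B3LYP-D3(BJ)/def2-SVP in the gas phase lies 27.6 kcal/mol above the complex of the two partners; O4-C5 measures 2.13 Å (bond order 0.31), N6-C3 measures 2.03 Å (0.41).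

Your question also has a height to it. How high is the barrier? The calculation gives a 27.6 kcal/mol barrier at B3LYP-D3(BJ)/def2-SVP in the gas phase, in electronic energy, above the complex of the two partners. Beside that figure stands a 31.8 kcal/mol barrier at ωB97M-V/def2-TZVP//B3LYP-D3(BJ)/def2-SVP in the gas phase, in electronic energy, above the complex of the two partners.

How far has the bond change come at the transition state? The two forming bonds have made 39% of their change in bond order at the transition state, on average: by that measure (under 40% early, over 60% late) it is early; where it lies on the way, in per cent of the stretch, is another measure.

From here go on along the path and stay with O4-C5 and N6-C3. 74% of the way along the stretch of the path in which the bonds change, the electronic energy at B3LYP-D3(BJ)/def2-SVP in the gas phase lies 17.1 kcal/mol above the complex of the two partners; O4-C5 measures 1.85 Å (bond order 0.63), N6-C3 measures 1.71 Å (0.77). From the point at 74% of that stretch the energy has 21.4 kcal/mol yet to fall to the minimum at the product end of the path. The step has a -4.3 kcal/mol reaction energy at B3LYP-D3(BJ)/def2-SVP in the gas phase, in electronic energy, between the minima at the two ends of the path. B3LYP-D3(BJ)/def2-SVP puts this step's reaction energy too high: on the same geometries ωB97M-V/def2-TZVP gives -11.3 kcal/mol.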